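How high is the barrier of the step below, and what does its height depend on when one and the same saddle point can be quoted in several ways? The bonds in question are those of `c1cc(-c2ccncc2)[c:4]([N:3]=[N+:5]=[N-:7])[n:9]c1>>c1cc(-c2ccncc2)[c:4]2[n:3][n:5][n:7][n:9]2c1`: N9-N7 has to be made and nothing has to be broken outright, while the order of C4-N3 goes up and that of N5-N7 goes down. The chain N3, N5, N7 hangs on C4, and C4 is bonded to N9, so the new bond joins terminal N7 to the ring nitrogen N9. The drawn azide has a formal plus charge on N5 and a formal minus charge on N7, and the drawn product has neither. The product has a five-membered ring of four nitrogens and one carbon, fused to the six-membered ring. The second pyridine ring carries no labels and takes part in none of the drawn changes.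

The step drawn here, read from left to right, is an azide-tetrazole ring closure.

What does the saddle point cost in bare electronic energy? Where does the barrier stand once zero-point energy, enthalpy and free energy are counted? What do other levels give on the same structures?

The level is ωB97M-V/def2-TZVP//B3LYP-D3(BJ)/def2-SVP in the gas phase and the energies are given in electronic energy, unless something else is named; a barrier is counted from the reactant at its lowest located minimum. The starting figure is a 19.7 kcal/mol barrier in electronic energy above the reactant at its lowest located minimum at ωB97M-V/def2-TZVP//B3LYP-D3(BJ)/def2-SVP in the gas phase. Zero-point energy comes in next, and the step then has a 19.2 kcal/mol barrier in electronic energy with zero-point energy above the reactant at its lowest located minimum at ωB97M-V/def2-TZVP//B3LYP-D3(BJ)/def2-SVP in the gas phase. Going from electronic energy to electronic energy with zero-point energy at B3LYP-D3(BJ)/def2-SVP in the gas phase moves the barrier, counted from the reactant at its lowest located minimum, by 0.5 kcal/mol, which counts as about the same. Enthalpy is the next kind, with an 18.6 kcal/mol barrier in enthalpy above the reactant at its lowest located minimum at ωB97M-V/def2-TZVP//B3LYP-D3(BJ)/def2-SVP in the gas phase as its figure. Going from electronic energy to enthalpy at B3LYP-D3(BJ)/def2-SVP in the gas phase lowers the barrier, counted from the reactant at its lowest located minimum, by 1.1 kcal/mol. The harmonic free energy gives a 20.1 kcal/mol barrier in free energy (harmonic, 1 atm) above the reactant at its lowest located minimum at ωB97M-V/def2-TZVP//B3LYP-D3(BJ)/def2-SVP in the gas phase. Going from electronic energy to free energy (harmonic, 1 atm) at B3LYP-D3(BJ)/def2-SVP in the gas phase moves the barrier, counted from the reactant at its lowest located minimum, by 0.4 kcal/mol, which counts as about the same.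

The treatment of low modes after Grimme gives each vibration an entropy between that of a harmonic oscillator and that of a free rotor, closer to the rotor the softer the vibration, while zero-point energy and enthalpy stay harmonic. This treatment gives a 19.9 kcal/mol barrier in free energy (low modes after Grimme, 1 atm) above the reactant at its lowest located minimum at ωB97M-V/def2-TZVP//B3LYP-D3(BJ)/def2-SVP in the gas phase. Going from electronic energy to free energy (low modes after Grimme, 1 atm) at B3LYP-D3(BJ)/def2-SVP in the gas phase moves the barrier, counted from the reactant at its lowest located minimum, by 0.2 kcal/mol, which counts as about the same.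

The standard state is the remaining variation of this kind. The harmonic free energy then shows a 20.1 kcal/mol barrier in free energy (harmonic, 1 M) above the reactant at its lowest located minimum at ωB97M-V/def2-TZVP//B3LYP-D3(BJ)/def2-SVP in the gas phase. With the low modes treated after Grimme, the step shows a 19.9 kcal/mol barrier in free energy (low modes after Grimme, 1 M) above the reactant at its lowest located minimum at ωB97M-V/def2-TZVP//B3LYP-D3(BJ)/def2-SVP in the gas phase.

Now the level of theory. Keeping the structures of the saddle point and of the minima on both sides as B3LYP-D3(BJ)/def2-SVP gave them, the barrier in electronic energy above the reactant at its lowest located minimum in the gas phase is 19.6 kcal/mol at B3LYP-D3(BJ)/def2-SVP, 17.1 kcal/mol at B3LYP-D3(BJ)/6-31G(d), 19.4 kcal/mol at PBE0-D3(BJ)/def2-TZVP, 20.5 kcal/mol at ωB97X-D/6-311+G(d,p) and 19.7 kcal/mol at ωB97M-V/def2-TZVP. Each of these can also be placed against the level that produced the structures, one change at a time. In electronic energy in the gas phase, the change from B3LYP-D3(BJ)/def2-SVP to B3LYP-D3(BJ)/6-31G(d)//B3LYP-D3(BJ)/def2-SVP lowers the barrier, counted from the reactant at its lowest located minimum, by 2.5 kcal/mol. Then, in electronic energy in the gas phase, the change from B3LYP-D3(BJ)/def2-SVP to PBE0-D3(BJ)/def2-TZVP//B3LYP-D3(BJ)/def2-SVP moves the barrier, counted from the reactant at its lowest located minimum, by 0.2 kcal/mol, which counts as about the same. Finally, in electronic energy in the gas phase, the change from B3LYP-D3(BJ)/def2-SVP to ωB97X-D/6-311+G(d,p)//B3LYP-D3(BJ)/def2-SVP moves the barrier, counted from the reactant at its lowest located minimum, by 0.9 kcal/mol, which counts as about the same.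

Where does the step lead? The path shows a reaction energy in electronic energy between the minima at the two ends of the path at B3LYP-D3(BJ)/def2-SVP in the gas phase that comes to -0.9 kcal/mol. The step has a reaction energy in electronic energy between the minima at the two ends of the path at ωB97M-V/def2-TZVP//B3LYP-D3(BJ)/def2-SVP in the gas phase that comes to -5.5 kcal/mol.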